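Start with the reactant as it sits in its own minimum, every bond still as drawn: `[H]/N=[CH:9]/[CH:5](C)[C:3](=[O:6])[NH2:2]`. C5 is the hub. It carries a methyl group, the imine carbon C9 and the amide carbon C3. C3 in turn holds the oxygen O6 and the amino nitrogen N2. The products are a ketene, `C[CH:5]=[C:3]=[O:6]`, and an amidine, `[H]/N=[CH:9]/[NH2:2]`. Reading one side against the other, the amino group leaves the carbonyl carbon and ends up on the imine carbon, while the imine carbon lets go of the hub.

In terms of bonds, N2-C9 forms, C5-C9 breaks and C3-N2 breaks. What remains of the amide is the chain of C5, C3 and O6, and C5-C3 rises to a double bond. The atoms N2, C9, C5 and C3 make a ring of four at the transition state, and O6 stands outside that ring.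

That leaves several things open for a chemist who wants to know how this fragmentation goes. Does the nitrogen reach C9 while it is still held by C3, or does it let go of C3 beforehand? Where on the way does the top of the hill lie? How high is that hill?

Two conventions are needed in order to read what comes next. On energies, barriers are counted from the minimum at the reactant end of the path; unless something else is named they are given in electronic energy, in the gas phase, at B3LYP-D3(BJ)/def2-SVP. On bonding, the bond orders are of Wiberg's kind, in the IAO basis and the charges are IAO charges.

The place to look at the start of the stretch is the gap between the amino nitrogen and the imine carbon, set beside the two bonds that are due to go. The computed path shows that at 1% of the stretch of the path in which the bonds change the electronic energy at B3LYP-D3(BJ)/def2-SVP in the gas phase is 18.6 kcal/mol above the minimum at the reactant end of the path, with N2-C9 at 2.30 Å (bond order 0.05), C5-C9 at 1.54 Å (0.97), C3-N2 at 1.38 Å (1.17).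

Next comes the question of sequence for the nitrogen, which has one bond to make and one to give up. According to the calculation, along the path N2-C9 changes before C3-N2. As for the number of stages, the path runs in one stage.

The position of the summit can now be asked for. On this path the transition state comes at 40% of the stretch of the path in which the bonds change.

Beyond the summit, the thing to watch is what still holds the two fragments to each other: the old link from the hub to C9, and the old amide bond from C3 to the nitrogen. The new bond at C9 is worth a look at the same spot. There, at 75% of the stretch of the path in which the bonds change the electronic energy at B3LYP-D3(BJ)/def2-SVP in the gas phase is 58.0 kcal/mol above the minimum at the reactant end of the path, with N2-C9 at 1.44 Å (bond order 0.99), C5-C9 at 2.58 Å (0.07), C3-N2 at 1.83 Å (0.44).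

What remains is the height of the hill itself. The search for the saddle point yields a barrier of 78.5 kcal/mol in electronic energy above the minimum at the reactant end of the path at B3LYP-D3(BJ)/def2-SVP in the gas phase. A second energy evaluation on the same geometries returns a barrier of 77.5 kcal/mol in electronic energy above the minimum at the reactant end of the path at ωB97M-V/def2-TZVP//B3LYP-D3(BJ)/def2-SVP in the gas phase.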